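How do the two ways of joining these molecules differ, and how high is the barrier on each?

Let us begin with what the drawings show, one molecule at a time. In `CC/[CH:7]=[N+:6](/C)[CH2-:9]`, N6 carries a methyl group and a formal positive charge. It is double-bonded to C7 and single-bonded to C9. C7 bears an ethyl group and one hydrogen, while C9 is a methylene end with the formal negative charge. In `C/[CH:5]=[CH:4]/C`, C5 and C4 are joined by a trans double bond, and each bears one methyl group and one hydrogen.

Now put the two together, as drawn in `CC/[CH:7]=[N+:6](/C)[CH2-:9].C/[CH:5]=[CH:4]/C>>CC[C@H:7]1[N:6](C)[CH2:9][C@@H:4](C)[C@@H:5]1C`. C7-C5 forms and C9-C4 forms, closing a ring of five atoms: C7, N6, C9, C4 and C5. C7-N6 drops to a single bond, and C5-C4 drops to a single bond. Notice what each new bond joins. C7-C5 links two carbons that each carry an alkyl group, whereas C9-C4 links the methylene end to a carbon with one methyl group.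

Both paths form these same two bonds, in this same pairing. They part in the configuration of the ring: path 1 leads to `CC[C@H:7]1[N:6](C)[CH2:9][C@@H:4](C)[C@@H:5]1C` and path 2 leads to `CC[C@H:7]1[N:6](C)[CH2:9][C@H:4](C)[C@H:5]1C`. Compare the labels, and you see C7 drawn alike in the two products, with C4 and C5 each drawn with the opposite configuration.

What might one foresee from this alone? The forecaster reasoned that path 1 would put the ethyl group on C7 and the methyl group on C5 on opposite faces of the ring, and that path 2 would put them on the same face. The forecaster judged that neither partner would have a strong electronic bias. The forecaster reasoned that the choice would come down to the forming C7-C5 bond, where the two substituted carbons meet. It thought that the ethyl group and the incoming methyl group would press on each other there in path 2. It reasoned that in path 1 the methyl group on C5 would face the small hydrogen on C7. The forecaster expected that path 1 would have the lower barrier. It also guessed a figure for the gap.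

The level is ωB97M-V/def2-TZVP//B3LYP-D3(BJ)/def2-SVP in the gas phase, the energies are given in electronic energy and a barrier is counted from the separated molecules, unless something else is named. On the ordering of the two barriers, the blind forecast that path 1 would have the lower barrier holds: the barrier in electronic energy above the separated molecules at ωB97M-V/def2-TZVP//B3LYP-D3(BJ)/def2-SVP in the gas phase on path 1, 5.0 kcal/mol, is lower than that on path 2, 6.7 kcal/mol. The blind forecast of 1.5 kcal/mol for the gap by which path 1 would lie below the other, both barriers taken in electronic energy above the separated molecules at ωB97M-V/def2-TZVP//B3LYP-D3(BJ)/def2-SVP in the gas phase, came out 0.2 kcal/mol too small, which counts as a hit.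

Path 1 is favoured over path 2, of the paths computed. Put as one figure, the barrier in electronic energy above the separated molecules at ωB97M-V/def2-TZVP//B3LYP-D3(BJ)/def2-SVP in the gas phase of path 1 lies 1.7 kcal/mol below that of path 2. Each path ends at its own product, and the reaction energy in electronic energy between the separate, relaxed molecules of the two sides at ωB97M-V/def2-TZVP//B3LYP-D3(BJ)/def2-SVP in the gas phase on path 2, -68.4 kcal/mol, is higher than that on path 1, -70.2 kcal/mol.

Next, let us follow each path to its transition state. In both, the reacting atoms form a ring of five atoms. One definition will help us speak of progress: by bond order is meant the Wiberg bond order in the IAO basis, at B3LYP-D3(BJ)/def2-SVP. The transition state is early in both paths. The two paths are about the same in the share of its change in bond order that C7-C5 has made and the share of its change in bond order that C9-C4 has made, all at the transition state.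

The distances are where the two paths part. On path 1 the optimised structure has lengths of 2.44 Å for C7-C5 and 2.49 Å for C9-C4 at the transition state of path 1, and C9-C4 and C7-C5 are about equally far along at the transition state of path 1. On path 2 the saddle point shows lengths of 2.53 Å for C7-C5 and 2.42 Å for C9-C4 at the transition state of path 2, and at the transition state of path 2, C9-C4 and C7-C5 are about equally far along.

Now take each forming bond across the two paths. C9-C4 at the transition state of path 2, 2.42 Å, is shorter than that bond at the transition state of path 1, 2.49 Å. C7-C5 at the transition state of path 1, 2.44 Å, is shorter than that bond at the transition state of path 2, 2.53 Å.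

Does the C7-C5 distance at the transition state go along with the barrier here?

In this pair the lower barrier in electronic energy above the separated molecules at ωB97M-V/def2-TZVP//B3LYP-D3(BJ)/def2-SVP in the gas phase goes with the shorter C7-C5 distance at the transition state.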